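`O=[C:2]([CH:3]=[N+:6]=[N-:5])[CH2:4]C1OCCO1>>[N:5]#[N:6].O=[C:2]=[CH:3][CH2:4]C1OCCO1`

`CCC[CH2:4][C:2](=O)[CH:3]=[N+:6]=[N-:5]>>CCC[CH2:4][CH:3]=[C:2]=O.[N:6]#[N:5]`

Each of the two reactions drawn here, read from left to right, is a Wolff rearrangement.

Both the 1,3-dioxolan-2-yl member and the propyl member start from a diazo ketone. The carbonyl carbon C2 is bonded on one side to the diazo carbon C3 and on the other to the methylene carbon C4. C3 carries one hydrogen and the nitrogen chain, with N6 on C3 and N5 at the end. The bond changes are the same in both members: C3-N6 breaks, C4-C2 breaks and C4-C3 forms. C2-C3, drawn single in the diazo ketone, gains double-bond character, and N5-N6, drawn double, becomes a triple bond. Both members give dinitrogen, made of N5 and N6, and a ketene whose two cumulated carbons are C2 and C3, with C4 hanging on C3. One group is changed, and it sits directly on C4, an atom where one bond breaks and another forms. In the propyl member that group is an unbranched chain of three carbons. In the 1,3-dioxolan-2-yl member it is a five-membered ring of three carbons and two oxygens. That ring is attached through its carbon between the two oxygens.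

Both kinds of energy are computed on one set of geometries, optimised at B3LYP-D3(BJ)/def2-SVP, with the harmonic frequencies from there; gaps of 1.0 kcal/mol or less are left uncalled; either member's barrier starts from the reactant at its lowest located minimum; all barriers here come from one level, B3LYP-D3(BJ)/def2-SVP, in the gas phase; for the free energies every molecule counts as an ideal gas at 1 atm and 298.15 K.

In electronic energy the barrier is 44.4 kcal/mol for the 1,3-dioxolan-2-yl member and 43.9 kcal/mol for the propyl member, a gap of 0.5 kcal/mol: too close to call.

In free energy one finds a barrier of 38.2 kcal/mol for the 1,3-dioxolan-2-yl member and of 39.3 kcal/mol for the propyl member: the two lie 1.1 kcal/mol apart, and the 1,3-dioxolan-2-yl member has the lower barrier.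

The 1,3-dioxolan-2-yl member's barrier moves by -6.2 kcal/mol from electronic energy to free energy, the propyl member's by -4.6 kcal/mol; the propyl member's barrier less the 1,3-dioxolan-2-yl member's makes a gap of -0.5 kcal/mol before the change and of +1.1 kcal/mol after, a move of 1.6 kcal/mol.

With 65 pairs of 69 reactions of this class counted, by size, the median move is 5.0 kcal/mol for a barrier and 1.0 kcal/mol for a gap, and eight gaps of ten move by 1.9 kcal/mol or less; the order that is called in electronic energy, in 24 pairs, stands in free energy in 16, is turned round in 1 and is too close to call in 7; this pair is one of those counted.

As for a further pair of this class, the gap in electronic energy carries over to free energy as it is, within 1.9 kcal/mol in eight cases of ten; the barriers themselves move at least twice as far: 5.0 kcal/mol in the median against 1.0 kcal/mol; what is counted is what the change of the kind of energy does to a pair's gap, not the error of the harmonic treatment.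

This pair's gap moves by 1.6 kcal/mol, within the allowance of 1.9 kcal/mol; and an order that cannot be called in electronic energy is called in free energy: the lower barrier is the 1,3-dioxolan-2-yl member's.

How often such an estimate holds was counted on some computed cases of the class; for further cases it may hold less often.

Outside that comparison, on the same geometries, the more reliable ωB97M-V/def2-TZVP gives electronic barriers of 32.4 kcal/mol for the 1,3-dioxolan-2-yl member and 33.6 kcal/mol for the propyl member. By those values the 1,3-dioxolan-2-yl member has the lower barrier.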